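`Br[C:1]#[N+:3][O-:2].N#CCOC(=O)[CH:4]=[CH2:9]`

C1-C4 and O2-C9 are the bonds to be made in `Br[C:1]#[N+:3][O-:2].N#CCOC(=O)[CH:4]=[CH2:9]>>N#CCOC(=O)[C@@H:4]1[C:1](Br)=[N:3][O:2][CH2:9]1`. The step drawn here, read from left to right, is a 1,3-dipolar cycloaddition of a nitrile oxide to an alkene. The left side holds two molecules. One is bromonitrile oxide, in which bromine sits on C1, C1-N3 is drawn as a triple bond, N3 carries a formal positive charge and O2 carries a formal negative charge. The other is cyanomethyl acrylate, whose alkene C4-C9 links a methylene end, C9, to C4, the carbon that bears the ester group and one hydrogen. The right side holds one molecule, a five-membered ring of three carbons, one nitrogen and one oxygen, running C1, N3, O2, C9, C4 and back to C1. No two atoms bonded on the left are parted on the right: C1-N3 is drawn double in the ring, and C4-C9 drops to a single bond. The new bond C1-C4 joins the bromine-bearing carbon to the ester-bearing carbon, and the new bond O2-C9 joins the oxygen to the methylene end. The product carries no formal charges. C4 is the ring's one stereocentre, drawn in a single configuration. The two levels differ in how the energy is computed, not in the structures: the geometries are those of B3LYP-D3(BJ)/def2-SVP; the energies are electronic, in the gas phase; reaction energies are differences between the separate, relaxed molecules of the two sides. This step's reaction energy is -46.3 kcal/mol at B3LYP-D3(BJ)/def2-SVP and -42.9 kcal/mol at B3LYP-D3(BJ)/def2-TZVP: a shift of +3.4 kcal/mol. Over 1,539 counted steps of this class, the median shift is +4.4 kcal/mol, with eight of ten between +3.3 kcal/mol and +5.6 kcal/mol; this step is among those counted and lies inside that span. With a further step of this class in hand, the reaction energy at B3LYP-D3(BJ)/def2-TZVP is estimated as the one at B3LYP-D3(BJ)/def2-SVP plus 4.4 kcal/mol, give or take 1.2 kcal/mol (how far that span reaches from its median); what the margin covers is the shift's spread among the counted steps, not the error of either level. This step by the rule: -46.3 kcal/mol plus 4.4 kcal/mol comes to -41.9 kcal/mol; the calculation at B3LYP-D3(BJ)/def2-TZVP has -42.9 kcal/mol; the two values lie 1.0 kcal/mol apart, inside the margin. With the geometries unchanged, a better level, ωB97M-V/def2-TZVP, gives this step a reaction energy of -53.0 kcal/mol.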